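`FC(F)(F)c1cccc(-c2cc[n:3][c:1]([N:8]=[N+:6]=[N-:5])c2)c1`

A: The reactant is built on a six-membered ring with one ring nitrogen, and that ring carries two substituents. One is a phenyl ring with a trifluoromethyl group. The other is an azide group. C1 bears the azide through N8, and N3, the ring nitrogen, is the direct neighbour of C1. The phenyl ring stands on a ring carbon that is bonded to neither C1 nor N3.

B: And the azide chain itself?

A: It runs N8, N6, N5, with N5 at the free end. The drawing gives N6 a positive and N5 a negative formal charge.

B: Write the change out.

A: As drawn, the step is `FC(F)(F)c1cccc(-c2cc[n:3][c:1]([N:8]=[N+:6]=[N-:5])c2)c1>>FC(F)(F)c1cccc(-c2cc[n:3]3[n:5][n:6][n:8][c:1]3c2)c1`.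

B: So N3 and the free end of the chain meet.

A: Yes. N3-N5 is the new bond, and it closes a ring. The product holds a five-membered ring fused to the six-membered one. N8 stays on C1, and N6 lies between N5 and N8. The phenyl ring and its trifluoromethyl group stand on the same ring carbon on both sides of the arrow.

A: As drawn, from left to right, this step is an azide-tetrazole ring closure.

B: What does the drawing leave open?

A: Where the transition state lies on the path, and how high the barrier is.

B: Then let us walk the path. What are the conventions?

A: For the energies, unless something else is named, an energy here is an electronic energy at B3LYP-D3(BJ)/def2-SVP in the gas phase, and a barrier is counted from the minimum at the reactant end of the path. For the bonds, by bond order is meant the Wiberg bond order in the IAO basis.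

B: Which atoms do we watch?

A: N3 and N5, the pair of the new bond. In the calculation, at 3% of the stretch of the path in which the bonds change the electronic energy at B3LYP-D3(BJ)/def2-SVP in the gas phase is 14.6 kcal/mol above the minimum at the reactant end of the path, with N3-N5 at 2.43 Å (bond order 0.10).

B: Where does the transition state lie?

A: The transition state lies at 48% of the stretch of the path in which the bonds change. Judged by how far the bond changes have come, the transition state is early.

B: How high is the barrier?

A: The climb comes out as a barrier of 20.7 kcal/mol in electronic energy above the minimum at the reactant end of the path at B3LYP-D3(BJ)/def2-SVP in the gas phase. Right beside that comes a barrier of 20.2 kcal/mol in electronic energy above the minimum at the reactant end of the path at ωB97M-V/def2-TZVP//B3LYP-D3(BJ)/def2-SVP in the gas phase.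

B: And N3-N5 at that place?

A: At 48% of the stretch of the path in which the bonds change the electronic energy at B3LYP-D3(BJ)/def2-SVP in the gas phase is 20.7 kcal/mol above the minimum at the reactant end of the path, with N3-N5 at 1.98 Å (bond order 0.45). At 48% of that stretch the path is not yet at its end: the energy there lies 19.1 kcal/mol above the minimum at the product end of the path. The calculation finds a reaction energy of 1.6 kcal/mol in electronic energy between the minima at the two ends of the path at B3LYP-D3(BJ)/def2-SVP in the gas phase. B3LYP-D3(BJ)/def2-SVP puts this step's reaction energy too high: on the same geometries ωB97M-V/def2-TZVP gives -3.9 kcal/mol. In electronic energy the step is therefore downhill, not uphill.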